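Where along its path does the saddle point of this step lie, and does the step go with the others of its class?

Let us begin with what the drawing puts on and next to the reacting atoms: `CC(=O)[C:1]([C:6](C)=[O:9])=[C:8]=[O:2].[CH:4]#[CH:10]>>CC(=O)[c:1]1[c:6](C)[o:9][cH:4][cH:10][c:8]1=[O:2]`. The step drawn here, read from left to right, is a [4+2] cycloaddition of an alpha-oxoketene with an alkyne to a 4H-pyran-4-one.

Take the oxoketene, `CC(=O)[C:1](=[C:8]=[O:2])[C:6](C)=[O:9]`. C1 is joined by a double bond to C8, and C8 is joined by a double bond to O2: that is the ketene unit. C1 also carries two acetyl groups. One of them stays outside the bond changes and is simply a substituent on C1. The other is the one with labelled atoms: C6 bears a methyl group and has a double bond to O9. Read along the chain O9, C6, C1, C8, and you have the four-atom component. O9 and C8 are its two ends. Next to O9 stands a carbon with a methyl group, and next to C8 stands C1 with its acetyl group.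

The other partner, `[CH:4]#[CH:10]`, is the two-atom component, and it is bare. C4 and C10 are joined by a triple bond, each has one hydrogen, and neither bears a substituent.

Now the bonds. Two bonds form, joining the ends of the chain to the ends of the alkyne: O9-C4 is one new bond and C8-C10 is the other. No bond breaks in the drawing. C6-C1 rises to a double bond. O9-C6 drops to a single bond, and C1-C8 drops to a single bond. C4-C10, a triple bond in the alkyne, stands as a double bond in the product.

The product, `CC(=O)[c:1]1[c:6](C)[o:9][cH:4][cH:10][c:8]1=[O:2]`, has a six-membered ring of five carbon atoms and one oxygen atom. O9 is the ring oxygen, between C6 and C4. C8 holds O2 as the ring carbonyl group, with C10 on one side and C1 on the other. C1 keeps its acetyl group, C6 keeps its methyl group, and C4 and C10 each keep their hydrogen.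

Energies are electronic, at B3LYP-D3(BJ)/def2-SVP in the gas phase, counted from the complex of the two partners; how far a bond has come means the share made of its change in Wiberg bond order between the path's two ends. The step has a barrier of 20.3 kcal/mol and a reaction energy of -57.6 kcal/mol. The saddle point has O9-C4 at 2.18 Å (bond order 0.19) and C8-C10 at 2.05 Å (bond order 0.35). At the saddle point the two forming bonds have come 24% of their way on the mean; its class, 244 steps computed alike, has a median of 24%, with eight of ten from 15% to 27%: this step lies inside that span. Up to a reaction energy of -58.4 kcal/mol, their median, these steps make up the more downhill half, with saddle points at a median of 23%; the other half at 25%: in this class the bonds have come less far at the saddle points of the more downhill steps; this step is of the less downhill half. Beside two other classes computed alike, from the most downhill on, each with its median reaction energy and the median of how far the bonds have come at its saddle points: this step's own class, 244 steps: -58.4 kcal/mol, 24%; 617 steps of the kind a hetero-Diels-Alder reaction of a diene with a heterodienophile: -15.4 kcal/mol, 43%; 218 steps of the kind a [1,5]-sigmatropic shift of a silyl group around a cyclopentadiene ring: +1.8 kcal/mol, 51%. In 0 of every 100 steps of this step's class the bond that stands in O9-C4's place is further along at the saddle point than the one in C8-C10's, in 67 the other way round; in 33 the two are level or no call can be made; in this step C8-C10 is the further along. Eight of ten or more of the steps of this step's class keep within 9 points of its median; allow for as much on a next step of the class; less far the more downhill that next step is.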